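`CCO[C@:5]1(C)[CH:9]=[CH:3][CH2:8]1`

In the reactant, C5 carries an ethoxy group and a methyl group and bears no hydrogen. Its two ring neighbours differ: C9 is a carbon of the ring double bond and bears one hydrogen, while C8 is a methylene carbon. C3, the other end of that double bond, bears one hydrogen and is joined to C8, so the four atoms C5, C9, C3 and C8 close a four-membered ring, a cyclobutene. Written in full, the step is `CCO[C@:5]1(C)[CH:9]=[CH:3][CH2:8]1>>CCO/[C:5](C)=[CH:9]\[CH:3]=[CH2:8]`. On the right of the arrow the ring is gone, and the four carbons form an open chain in the sequence C8, C3, C9, C5. C5 and C8 are no longer joined, so C5-C8 is the one bond that breaks. The ethoxy oxygen stands directly on C5, one end of that bond; the other end, C8, carries two hydrogens. The drawn double bond stood between C9 and C3 in the cyclobutene, and the conjugated diene has double bonds between C5 and C9 and between C3 and C8, linked by the single bond C9-C3. The ethoxy and methyl groups stay on C5, and every hydrogen stays on its carbon. C5 is a stereocentre as drawn in the reactant and an end of a double bond in the diene, where the ethoxy oxygen and C3 stand on the same side of C5-C9.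

Each number in a solvent rests on single points at the gas-phase geometries, in electronic energy at B3LYP-D3(BJ)/def2-SVP, and is set against the gas phase; the barrier is counted from the minimum at the reactant end of the path; up to 0.5 kcal/mol counts as about the same. The calculation gives a barrier of 40.8 kcal/mol in the gas phase for the opening of the ring. Acetonitrile lowers the barrier by 0.5 kcal/mol in the conductor-like model and lowers it by 0.1 kcal/mol in SMD: both count as about the same as in the gas phase. Toluene lowers the barrier by 0.3 kcal/mol in the conductor-like model and raises it by 0.2 kcal/mol in SMD: both count as about the same as in the gas phase. Between the two solvents in the conductor-like model the barrier differs by 0.2 kcal/mol, which counts as about the same. Charges are IAO charges. The labelled atoms are C5, which bears the ethoxy and methyl groups, the two carbons C9 and C3 of the ring double bond, and the methylene carbon C8; at them C5-C8 breaks, C5-C9 and C3-C8 each rise to a double bond, and C9-C3 drops to a single bond. The labelled atoms bear about as much charge, whatever its sign, at the transition state as at the reactant end of the path. Of every 100 steps computed alike whose labelled atoms bear about as much charge, signs aside, at the transition state, acetonitrile in the conductor-like model lowers the barrier in 51, leaves it about the same in 33 and raises it in 16: this step is one of the 33 with about the same barrier; in SMD acetonitrile leaves this step's barrier about the same.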